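`C[C@@H:6]1[C:4](=O)[CH:2]=[C:5]1[N+](=O)[O-]`

One bond has to break in this step, C4-C6, and none between separate atoms has to form, as you can read from the reaction as drawn: `C[C@@H:6]1[C:4](=O)[CH:2]=[C:5]1[N+](=O)[O-]>>C/[CH:6]=[C:5](\[N+](=O)[O-])[CH:2]=[C:4]=O`. Start on the left. The reactant is a four-membered ring. Walk round it and you meet C4, which carries the carbonyl oxygen, then C2, which carries one hydrogen, then C5, which carries the nitro group, then C6, which carries the methyl group and one hydrogen, and from C6 you are back at C4.

Now take the right side. The ring is gone and an open chain remains, with C6, C5, C2 and C4 in a row and the oxygen still on C4. The methyl group stays on C6 and the nitro group stays on C5. Compare the two sides bond by bond. C2-C5 is drawn double on the left and drops to a single bond on the right. C4-C2 rises to a double bond, and C5-C6 rises to a double bond. As drawn, from left to right, this step is an electrocyclic ring opening of a cyclobutenone to a vinylketene.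

The rest of the story belongs to the calculation. Here the level is B3LYP-D3(BJ)/def2-SVP in the gas phase, energies are told in electronic energy and a barrier is measured from the minimum at the reactant end of the path, save where something else is named. The bond orders are of Wiberg's kind, in the IAO basis and the charges are IAO charges.

Put your finger on C4-C6, the bond that has to break, and follow it along the path. What does it measure on the way up? Once 25% of the stretch of the path in which the bonds change lies behind, the electronic energy at B3LYP-D3(BJ)/def2-SVP in the gas phase has come to 15.5 kcal/mol above the minimum at the reactant end of the path; C4-C6 measures 1.84 Å (bond order 0.73). Where does the transition state lie? The transition state is reached at 51% of the stretch of the path in which the bonds change. How high does that saddle point stand? The climb comes out as a barrier that comes to 22.0 kcal/mol in electronic energy above the minimum at the reactant end of the path at B3LYP-D3(BJ)/def2-SVP in the gas phase. Beside it stands a barrier that comes to 26.0 kcal/mol in electronic energy above the minimum at the reactant end of the path at ωB97M-V/def2-TZVP//B3LYP-D3(BJ)/def2-SVP in the gas phase. How far has the bond change come there? Judged by how far the bond change has come at the transition state, 54% (under 40% early, over 60% late), the transition state is central; the per cent of the stretch says where it lies on the way, which is another measure. And where does C4-C6 make its change? C4-C6 has made half of its change by 49% of the stretch of the path in which the bonds change. Along the path the bonds change in one stage.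

Now look at C4 and C6 once more, on the descent from the saddle point, and read the distance between them. Once 75% of the stretch of the path in which the bonds change lies behind, the electronic energy at B3LYP-D3(BJ)/def2-SVP in the gas phase has come to 16.5 kcal/mol above the minimum at the reactant end of the path; C4-C6 measures 2.28 Å (bond order 0.20). At 75% of that stretch the path is not yet at its end: the energy there lies 24.8 kcal/mol above the minimum at the product end of the path. The calculation gives a reaction energy that comes to -8.3 kcal/mol in electronic energy between the minima at the two ends of the path at B3LYP-D3(BJ)/def2-SVP in the gas phase.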